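`C=CC[N:4]=[N+:2]=[N-:5].FC(F)(F)[C:3]#[C:7]C(F)(F)F`

Start with what sits on the reacting atoms. The alkyne `FC(F)(F)[C:3]#[C:7]C(F)(F)F` is shared by all four members: one trifluoromethyl group on C3, another on C7. In the azide, N5 is the bare terminal nitrogen, N2 is the middle one, and N4 carries the group that varies. Drawn out, the allyl member is `C=CC[N:4]=[N+:2]=[N-:5].FC(F)(F)[C:3]#[C:7]C(F)(F)F>>C=CC[n:4]1[n:2][n:5][c:7](C(F)(F)F)[c:3]1C(F)(F)F`. The new bonds are N4-C3 and N5-C7, and the same two form in every member. The product `C=CCn1nnc(C(F)(F)F)c1C(F)(F)F` has a five-membered ring of three nitrogens and two carbons.

What differs is the first atom on N4 and what lies behind it. In the allyl azide `C=CC[N:4]=[N+:2]=[N-:5]` that atom is a saturated methylene carbon, with the double bond beyond it at the chain end. In the 3-chlorophenyl azide `[N-:5]=[N+:2]=[N:4]c1cccc(Cl)c1` it is a benzene ring carbon, with chlorine at the meta position. The vinyl azide `C=C[N:4]=[N+:2]=[N-:5]` has a doubly bonded carbon directly on N4. In the pentafluorophenyl azide `[N-:5]=[N+:2]=[N:4]c1c(F)c(F)c(F)c(F)c1F` a ring carbon stands on N4 again, and all five other ring carbons bear fluorine. That makes three kinds of link: a saturated carbon, a vinyl carbon and two ring carbons.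

From the structures alone, what order of barriers would one expect? The forecaster reasoned that an alkyne this electron-poor would make the barrier depend on how well the azide can donate. The forecaster expected that allyl would have the lowest barrier, with the highest-lying donor orbital of the set and no conjugation to give up. Vinyl was expected second, since its conjugation would be partly retained in the product. The 3-chlorophenyl member should come third, with chlorine and the benzene ring pulling the donor orbital down. Pentafluorophenyl should have the highest barrier, as the strongest electron-withdrawing group of the four.

Now the energies. Unless something else is named, an energy here is an electronic energy at ωB97M-V/def2-TZVP on geometries from B3LYP-D3(BJ)/def2-SVP in the gas phase and a barrier is counted from the separated molecules. The blind forecast that the barriers would rise in the order the allyl member, the vinyl member, the 3-chlorophenyl member and the pentafluorophenyl member does not hold: in rising order of the barrier in electronic energy above the separated molecules at ωB97M-V/def2-TZVP//B3LYP-D3(BJ)/def2-SVP in the gas phase: the allyl member, 11.4 kcal/mol; the pentafluorophenyl member, 13.0 kcal/mol; the vinyl member, 14.1 kcal/mol, and the 3-chlorophenyl member, 14.3 kcal/mol, about the same. The calculation has a range of 2.9 kcal/mol between the lowest and the highest value of the barrier in electronic energy above the separated molecules at ωB97M-V/def2-TZVP//B3LYP-D3(BJ)/def2-SVP in the gas phase in the series.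

Next quantity: the reaction energy. In the calculation, in rising order of the reaction energy in electronic energy between the separate, relaxed molecules of the two sides at ωB97M-V/def2-TZVP//B3LYP-D3(BJ)/def2-SVP in the gas phase: the allyl member, -81.9 kcal/mol; the vinyl member, -77.5 kcal/mol; the pentafluorophenyl member, -76.0 kcal/mol, and the 3-chlorophenyl member, -75.9 kcal/mol, about the same.

Then the two new bonds at the saddle point. Bond orders are Wiberg bond orders in the IAO basis and charges are IAO charges, at B3LYP-D3(BJ)/def2-SVP. The transition state is early in all four members. Look at the distances member by member. N5-C7 at the transition state of the allyl member, 2.23 Å, is longer than N4-C3, 2.14 Å, and N4-C3 at the transition state of the 3-chlorophenyl member, 2.20 Å, is longer than N5-C7, 2.14 Å. For the remaining two, N4-C3 at the transition state of the vinyl member, 2.16 Å, is shorter than N5-C7, 2.20 Å, and N4-C3 at the transition state of the pentafluorophenyl member, 2.18 Å, and N5-C7, 2.17 Å, are about the same. On the progress of the bonds, at the transition state of the allyl member, N4-C3 and N5-C7 are about equally far along. The aryl case with chlorine reads this way: at the transition state of the 3-chlorophenyl member, N5-C7 and N4-C3 are about equally far along.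

Last, the charge on the two azide ends that take up new bonds. In the allyl azide those ends hold -0.18 e on N4 at the transition state of the allyl member and -0.13 e on N5. Beside that, the 3-chlorophenyl azide has -0.16 e on N4 at the transition state of the 3-chlorophenyl member and -0.12 e on N5. The vinyl azide comes with -0.15 e on N4 at the transition state of the vinyl member and -0.11 e on N5. With pentafluorophenyl on N4 there is -0.17 e on N4 at the transition state of the pentafluorophenyl member and -0.10 e on N5.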